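Notes on `C[C:8]#[N+:5][CH2-:1].C1CC1[N:3]=[CH2:6]>>C[C:8]1=[N:5][CH2:1][N:3](C2CC2)[CH2:6]1`.

Two bonds have to form, C8-C6 and C1-N3, and none breaks as drawn. C6-N3 drops to a single bond, and C8-N5 drops from a triple to a double bond. N5 carries the formal plus charge and C1 the formal minus charge. C8 bears a methyl group and N3 a cyclopropyl group. The product `CC1=NCN(C2CC2)C1` holds a new five-membered ring with two nitrogens.

The step drawn here, read from left to right, is a 1,3-dipolar cycloaddition of a nitrile ylide to an imine.

How high is the barrier of this step? Which kind of energy does a quoted number belong to, and where does the count start?

Home base for everything below: energies are given in electronic energy at ωB97M-V/def2-TZVP//B3LYP-D3(BJ)/def2-SVP in the gas phase, unless something else is named, and a barrier is counted from the separated molecules. For the bare case the calculation finds a barrier in electronic energy above the separated molecules at ωB97M-V/def2-TZVP//B3LYP-D3(BJ)/def2-SVP in the gas phase that comes to 7.3 kcal/mol. Zero-point energy brings a barrier in electronic energy with zero-point energy above the separated molecules at ωB97M-V/def2-TZVP//B3LYP-D3(BJ)/def2-SVP in the gas phase that comes to 8.7 kcal/mol. Enthalpy is the next kind, with a barrier in enthalpy above the separated molecules at ωB97M-V/def2-TZVP//B3LYP-D3(BJ)/def2-SVP in the gas phase that comes to 8.1 kcal/mol.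

Free energy comes after that. The harmonic treatment yields a barrier in free energy (harmonic, 1 atm) above the separated molecules at ωB97M-V/def2-TZVP//B3LYP-D3(BJ)/def2-SVP in the gas phase that comes to 20.6 kcal/mol. Treating the low modes after Grimme yields a barrier in free energy (low modes after Grimme, 1 atm) above the separated molecules at ωB97M-V/def2-TZVP//B3LYP-D3(BJ)/def2-SVP in the gas phase that comes to 21.3 kcal/mol. A standard state names the reference at which each species is counted, and for dissolved species that reference is a fixed concentration, with a fixed gas pressure as the alternative. On that footing the harmonic treatment stands at a barrier in free energy (harmonic, 1 M) above the separated molecules at ωB97M-V/def2-TZVP//B3LYP-D3(BJ)/def2-SVP in the gas phase that comes to 18.7 kcal/mol. The low-mode treatment stands at a barrier in free energy (low modes after Grimme, 1 M) above the separated molecules at ωB97M-V/def2-TZVP//B3LYP-D3(BJ)/def2-SVP in the gas phase that comes to 19.4 kcal/mol.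

So far every count started from the separated molecules. The two partners also form a complex at the reactant end of the path, and that minimum is a second starting point. Counted from there, the calculation shows a barrier in electronic energy above the complex of the two partners at ωB97M-V/def2-TZVP//B3LYP-D3(BJ)/def2-SVP in the gas phase that comes to 8.4 kcal/mol. Enthalpy from the same minimum stands at a barrier in enthalpy above the complex of the two partners at ωB97M-V/def2-TZVP//B3LYP-D3(BJ)/def2-SVP in the gas phase that comes to 7.8 kcal/mol. The low-mode treatment at the concentration reference stands at a barrier in free energy (low modes after Grimme, 1 M) above the complex of the two partners at ωB97M-V/def2-TZVP//B3LYP-D3(BJ)/def2-SVP in the gas phase that comes to 10.5 kcal/mol.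

How far apart do the two zeros lie? Counted from the complex of the two partners the barrier in electronic energy at B3LYP-D3(BJ)/def2-SVP in the gas phase is 2.5 kcal/mol higher than counted from the separated molecules. Keep basis-set superposition in mind: with a double-zeta basis, partners that sit close use each other's basis functions, so the complex and the saddle point both come out a few kcal/mol too low relative to the separated molecules.

Where does the step lead? The step has a reaction energy in electronic energy between the minima at the two ends of the path at ωB97M-V/def2-TZVP//B3LYP-D3(BJ)/def2-SVP in the gas phase that comes to -65.3 kcal/mol. The path also shows a reaction energy in electronic energy between the minima at the two ends of the path at B3LYP-D3(BJ)/def2-SVP in the gas phase that comes to -57.7 kcal/mol.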